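`COc1ccc([C:8](=[O:4])[Si:9](C)(C)C)cc1>>COc1ccc([C:8][O:4][Si:9](C)(C)C)cc1`

`C[Si:9](C)(C)[C:8](c1cccc(C#N)c1)=[O:4]>>C[Si:9](C)(C)[O:4][C:8]c1cccc(C#N)c1`

Each of the two reactions drawn here, read from left to right, is a 1,2-shift of silicon from carbon to oxygen in an acylsilane.

Both reactions start from the same reacting core: a carbonyl carbon, C8, double-bonded to the oxygen O4 and single-bonded to the silicon Si9, which carries three methyl groups. Each molecule is an aryl ketone with a trimethylsilyl group on the carbonyl carbon in place of a second carbon group. In both the 4-methoxyphenyl member and the 3-cyanophenyl member, Si9-O4 forms, Si9-C8 breaks, and C8-O4 drops to a single bond. The one group that is changed is the aryl group on C8, so it sits directly on an atom that gives up a bond. In the 4-methoxyphenyl member, the ring carries a methoxy group para to C8. In the 3-cyanophenyl member, it carries a cyano group meta to C8. Each of these ring substituents stands off the reacting atoms, with ring carbons between it and C8. Each product is a siloxycarbene: as drawn, C8 has two bonds, one to the aryl ring and one to O4, and O4 is bonded to Si9, which still holds its three methyl groups.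

One set of geometries, from B3LYP-D3(BJ)/def2-SVP, serves both levels; the zero of both barriers is the reactant at its lowest located minimum; all barriers here are electronic energies in the gas phase; at 1.0 kcal/mol or less a gap counts as too close to call.

At B3LYP-D3(BJ)/def2-SVP the barrier is 34.1 kcal/mol for the 4-methoxyphenyl member and 36.2 kcal/mol for the 3-cyanophenyl member; the 4-methoxyphenyl member's is the lower by 2.1 kcal/mol.

The 4-methoxyphenyl member comes to a barrier of 27.4 kcal/mol at ωB97M-V/def2-TZVP, the 3-cyanophenyl member to one of 29.5 kcal/mol; the gap is 2.1 kcal/mol, and the lower barrier is the 4-methoxyphenyl member's.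

The barriers move by -6.7 kcal/mol for the 4-methoxyphenyl member and by -6.7 kcal/mol for the 3-cyanophenyl member between B3LYP-D3(BJ)/def2-SVP and ωB97M-V/def2-TZVP; the gap, the 3-cyanophenyl member's barrier less the 4-methoxyphenyl member's, stays at +2.1 kcal/mol: no move, to the tenth.

Taking the counted pairs of the class together, 98 pairs of 80 reactions, the sizes of the moves have these medians: 6.8 kcal/mol for a barrier, 0.5 kcal/mol for a gap; for eight of ten gaps the move is 1.0 kcal/mol or less; counted over the 60 pairs whose gap is called at B3LYP-D3(BJ)/def2-SVP: the same order at ωB97M-V/def2-TZVP in 54, the other order in none, too close to call in 6; this pair is one of those counted.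

Turning to a further pair of the class, the gap at ωB97M-V/def2-TZVP is estimated as the gap at B3LYP-D3(BJ)/def2-SVP, plus or minus 1.0 kcal/mol in eight cases of ten; against a gap's 0.5 kcal/mol, a barrier's own median move is 6.8 kcal/mol: twice as much or more; what is counted is how the change of level carries through a pair, not the error of either level.

This pair's own move of the gap, 0.0 kcal/mol, lies within the 1.0 kcal/mol of eight in ten; and the order stands: the lower barrier is the 4-methoxyphenyl member's at B3LYP-D3(BJ)/def2-SVP and at ωB97M-V/def2-TZVP.

How often such an estimate holds was counted on some computed cases of the class; for further cases it may hold less often.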